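`Cl/[CH:1]=[CH:4]/[CH:3]=[CH2:2].O=C[C:5](Br)=[CH2:6]`

Six carbon atoms, C1, C4, C3, C2, C6 and C5, make up the ring of reacting atoms at the saddle point of this cycloaddition, `Cl/[CH:1]=[CH:4]/[CH:3]=[CH2:2].O=C[C:5](Br)=[CH2:6]>>O=C[C@@:5]1(Br)[C@H:1](Cl)[CH:4]=[CH:3][CH2:2][CH2:6]1`. The diene `[CH2:2]=[CH:3]/[CH:4]=[CH:1]/Cl` carries chlorine on C1 and reacts in its s-cis form. The alkene partner `[CH2:6]=[C:5](Br)C=O` carries bromine and the aldehyde group on C5, and C6 is its methylene end. Reading the drawn structures, C2-C6 forms and C1-C5 forms. C3-C4 rises to a double bond, while C2-C3 drops to a single bond, C4-C1 drops to a single bond, and C6-C5 drops to a single bond. The approach located is the exo one, and in the product `O=C[C@:5]1(Br)[CH2:6][CH2:2][CH:3]=[CH:4][C@H:1]1Cl` the bromine-bearing C5 stands next to the chlorine-bearing C1.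

The saddle point and the minima on both sides were optimised at B3LYP-D3(BJ)/def2-SVP; every other level enters as a single point on those geometries. What is open is a matter of numbers. How does the barrier of this one step differ when the level is exchanged? Which way does each exchange go, and by how much? As to conventions, the level is B3LYP-D3(BJ)/def2-SVP in the gas phase and the energies are given in electronic energy, unless something else is named; a barrier is counted from the separated molecules.

The shifts are taken in the order of the levels' names. In electronic energy in the gas phase, the change from B3LYP-D3(BJ)/def2-SVP to B3LYP-D3(BJ)/def2-TZVP//B3LYP-D3(BJ)/def2-SVP raises the barrier, counted from the separated molecules, by 4.0 kcal/mol. In electronic energy in the gas phase, the change from B3LYP-D3(BJ)/def2-SVP to PBE0-D3(BJ)/def2-SVP//B3LYP-D3(BJ)/def2-SVP lowers the barrier, counted from the separated molecules, by 1.6 kcal/mol. In electronic energy in the gas phase, the change from B3LYP-D3(BJ)/def2-SVP to PBE0-D3(BJ)/def2-TZVP//B3LYP-D3(BJ)/def2-SVP raises the barrier, counted from the separated molecules, by 1.6 kcal/mol. Two further levels complete the set. In electronic energy in the gas phase, the change from B3LYP-D3(BJ)/def2-SVP to ωB97M-V/def2-TZVP//B3LYP-D3(BJ)/def2-SVP raises the barrier, counted from the separated molecules, by 8.5 kcal/mol. In electronic energy in the gas phase, the change from B3LYP-D3(BJ)/def2-SVP to ωB97X-D/def2-TZVP//B3LYP-D3(BJ)/def2-SVP raises the barrier, counted from the separated molecules, by 8.6 kcal/mol.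

The barriers themselves come next, in the same order of levels: on the geometries optimised at B3LYP-D3(BJ)/def2-SVP, the saddle point's and those of the minima on both sides, the barrier in electronic energy above the separated molecules in the gas phase comes to 7.6 kcal/mol at B3LYP-D3(BJ)/def2-SVP, 11.6 kcal/mol at B3LYP-D3(BJ)/def2-TZVP, 6.0 kcal/mol at PBE0-D3(BJ)/def2-SVP, 9.1 kcal/mol at PBE0-D3(BJ)/def2-TZVP, 16.0 kcal/mol at ωB97M-V/def2-TZVP and 16.1 kcal/mol at ωB97X-D/def2-TZVP.

What of the energy of the product side? The calculation yields a reaction energy of -46.6 kcal/mol in electronic energy between the separate, relaxed molecules of the two sides at B3LYP-D3(BJ)/def2-SVP in the gas phase. The second entry is a reaction energy of -38.2 kcal/mol in electronic energy between the separate, relaxed molecules of the two sides at B3LYP-D3(BJ)/def2-TZVP//B3LYP-D3(BJ)/def2-SVP in the gas phase. Next stands a reaction energy of -55.8 kcal/mol in electronic energy between the separate, relaxed molecules of the two sides at PBE0-D3(BJ)/def2-SVP//B3LYP-D3(BJ)/def2-SVP in the gas phase. It is accompanied by a reaction energy of -48.3 kcal/mol in electronic energy between the separate, relaxed molecules of the two sides at PBE0-D3(BJ)/def2-TZVP//B3LYP-D3(BJ)/def2-SVP in the gas phase. The fifth entry is a reaction energy of -46.8 kcal/mol in electronic energy between the separate, relaxed molecules of the two sides at ωB97M-V/def2-TZVP//B3LYP-D3(BJ)/def2-SVP in the gas phase. The set closes with a reaction energy of -43.8 kcal/mol in electronic energy between the separate, relaxed molecules of the two sides at ωB97X-D/def2-TZVP//B3LYP-D3(BJ)/def2-SVP in the gas phase.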